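`CC[N:3]=[N+:6]=[N-:1].N#C[C:9]#[C:4]C#N`

The two reactions differ in one group, the substituent on N3 of the azide: ethyl in `CC[N:3]=[N+:6]=[N-:1]`, 3-nitrophenyl in `O=[N+]([O-])c1cccc([N:3]=[N+:6]=[N-:1])c1`. Each azide meets the same alkyne, `N#C[C:9]#[C:4]C#N`, which carries one cyano group on C9 and another on C4. The reaction of the 3-nitrophenyl member is drawn as `O=[N+]([O-])c1cccc([N:3]=[N+:6]=[N-:1])c1.N#C[C:9]#[C:4]C#N>>N#C[c:9]1[n:3](-c2cccc([N+](=O)[O-])c2)[n:6][n:1][c:4]1C#N`, and that of the ethyl member as `CC[N:3]=[N+:6]=[N-:1].N#C[C:9]#[C:4]C#N>>CC[n:3]1[n:6][n:1][c:4](C#N)[c:9]1C#N`. Two bonds form: N3-C9 and N1-C4. The varied group stands directly on N3, an atom that gains a bond, while N1 lies at the other end of the azide, two bonds away, with N6 between them. The product in each case holds a five-membered ring with three nitrogen atoms in a row.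

What does exchanging the group on N3 do to the barrier? Does the bond at N3 respond at the transition state, or the bond at N1? Does the charge on the reacting atoms differ between the members? And where does each reaction end?

The level is ωB97M-V/def2-TZVP//B3LYP-D3(BJ)/def2-SVP in the gas phase, the energies are given in electronic energy and a barrier is counted from the separated molecules, unless something else is named. Turning to the barrier itself, from the ethyl member to the 3-nitrophenyl member the barrier in electronic energy above the separated molecules at ωB97M-V/def2-TZVP//B3LYP-D3(BJ)/def2-SVP in the gas phase goes up by 4.5 kcal/mol, from 13.2 kcal/mol to 17.7 kcal/mol.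

The transition states come next, one bond at a time. By bond order is meant the Wiberg bond order in the IAO basis, by charge the IAO charge, at B3LYP-D3(BJ)/def2-SVP. On the position along the path, the transition state is early in both members. N3-C9 is the bond at the atom that carries the varied group, and N1-C4 is its partner at the other end of the azide. How do these two stand against each other in the 3-nitrophenyl member? At the transition state of the 3-nitrophenyl member, N3-C9 and N1-C4 are about equally far along. Across the pair, the two members are about the same in the share of its change in bond order that N3-C9 has made, the share of its change in bond order that N1-C4 has made, the charge on N3, the charge on C9 and the charge on C4, all at the transition state.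

One reacting atom remains, N1, the terminal nitrogen of the azide that bonds to C4. The charge on N1 at the transition state of the 3-nitrophenyl member, -0.09 e, is more positive than that at the transition state of the ethyl member, -0.12 e.

Each reaction ends in its ring product: the reaction energy in electronic energy between the separate, relaxed molecules of the two sides at ωB97M-V/def2-TZVP//B3LYP-D3(BJ)/def2-SVP in the gas phase for the ethyl member, -77.2 kcal/mol, is lower than that for the 3-nitrophenyl member, -68.5 kcal/mol. For the barriers, a second pair of values stands beside the first: the barrier in electronic energy above the separated molecules at B3LYP-D3(BJ)/def2-SVP in the gas phase for the ethyl member, 9.6 kcal/mol, is lower than that for the 3-nitrophenyl member, 14.0 kcal/mol.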